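`[CH:6]#[N+:7][O-:8].C[C:2]1=[CH:5]C1`

Let us begin, as you always do, with the bonds. Two bonds are made: C6-C2 forms and O8-C5 forms. Nothing in the drawing is broken outright. Look at the whole step for the hydrogen member, `[CH:6]#[N+:7][O-:8].C[C:2]1=[CH:5]C1>>C[C@@:2]12C[C@@H:5]1[O:8][N:7]=[CH:6]2`. C6-N7 is drawn triple on the left and double on the right. C2-C5 drops to a single bond. The reacting atoms C6, N7, O8, C5 and C2 close a ring of five atoms at the transition state.

What is changed? One group only, the group on C6. In one member C6 carries hydrogen, `[CH:6]#[N+:7][O-:8]`; in the other it carries 4-fluorophenyl, `[O-:8][N+:7]#[C:6]c1ccc(F)cc1`. The cyclopropene partner, `C[C:2]1=[CH:5]C1`, is the same molecule in both. Where does the change sit? Directly on an atom that gains a bond, at one end of C6-C2, with the methyl group on C2 at the other end.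

That leaves you with questions. How high is each barrier? Does the new aryl group touch C6-C2 and leave O8-C5 alone? Do the bonds still change as evenly as they did? Where does the step end?

Before any energy you need the convention: what follows is electronic energy at ωB97M-V/def2-TZVP on geometries from B3LYP-D3(BJ)/def2-SVP in the gas phase wherever nothing else is named, with each barrier counted from the separated molecules. Now the barriers: from the hydrogen member to the 4-fluorophenyl member the barrier in electronic energy above the separated molecules at ωB97M-V/def2-TZVP//B3LYP-D3(BJ)/def2-SVP in the gas phase goes down by 1.5 kcal/mol, from 13.4 kcal/mol to 11.9 kcal/mol.

Turn to the transition states. For anything about how far a bond has come, note that the bond orders are of Wiberg's kind, in the IAO basis, at B3LYP-D3(BJ)/def2-SVP. The changed group stands on C6. The bond to ask about next is C6-C2, and then its companion O8-C5. How far has each come in each member? In the computed structures the two members are about the same in the mean share of their change in bond order that the two forming bonds have made, the share of its change in bond order that C6-C2 has made and the share of its change in bond order that O8-C5 has made, all at the transition state. Where on the path does the saddle point lie? By the calculation, the transition state is early in both members.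

How evenly do the five bonds change? Here you find that the synchronicity at the transition state of the hydrogen member, 0.86, is smaller than that at the transition state of the 4-fluorophenyl member, 0.93.

And where does the step end, once the bicyclic product `C[C@]12C[C@H]1ON=C2c1ccc(F)cc1` or its hydrogen counterpart `C[C@]12C=NO[C@H]1C2` is made? For the two ends of the step, the reaction energy in electronic energy between the separate, relaxed molecules of the two sides at ωB97M-V/def2-TZVP//B3LYP-D3(BJ)/def2-SVP in the gas phase for the hydrogen member, -71.8 kcal/mol, and that for the 4-fluorophenyl member, -72.6 kcal/mol, are about the same.

One more look, this time at the energies that belong to the geometries themselves: the barrier in electronic energy above the separated molecules at B3LYP-D3(BJ)/def2-SVP in the gas phase for the 4-fluorophenyl member, 7.9 kcal/mol, is lower than that for the hydrogen member, 9.4 kcal/mol.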